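As drawn in `C[C:8](=O)[O:4]/[C:7](C)=[C:9](/F)[C:2](C(F)(F)F)=[O:1]>>C[C:8](=O)[O:1]/[C:2](C(F)(F)F)=[C:9](/F)[C:7](C)=[O:4]`, the acetyl carbon C8 bears a methyl group and a carbonyl oxygen, and its third bond runs to O4. O4 stands on C7, which carries a second methyl group and is joined by a double bond to C9. C9 bears a fluorine atom and a single bond to C2, and C2 carries a trifluoromethyl group and a double bond to O1. The reactant is an enol acetate with a free ketone carbonyl at C2, and the product drawn is an isomer of it. The acetyl group passes from one oxygen to the other in this step: the O1-C8 bond forms and the O4-C8 bond breaks. In the same step, O1-C2 drops to a single bond, C2-C9 rises to a double bond, C9-C7 drops to a single bond and C7-O4 rises to a double bond. The product is a second enol acetate, its enol oxygen now O1 on C2 and its free ketone carbonyl now C7 with O4.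

The numbers of 35 reactions of our own computing, each, as drawn, a 1,5-shift of an acyl group between the two oxygens of an enol ester of a 1,3-dicarbonyl compound, stand together on a card (a summary in numbers, counted over reactions of one class) of this reaction's class; these reactions all start from an enol formate, acetate or other ester formed at the acetyl group of a 1,3-diketone, or an enol acetate formed at the formyl group of a 3-oxoaldehyde; their size: 14 to 23 non-hydrogen atoms in all. A barrier counts from the minimum at the reactant end of the path; all energies are electronic, at ωB97M-V/def2-TZVP//B3LYP-D3(BJ)/def2-SVP in the gas phase. The barriers on the card centre on a median of 14.5 kcal/mol and, for eight of ten, stay between 12.4 kcal/mol and 16.6 kcal/mol. For a member left out, the estimate by the others' median lies 1.1 kcal/mol from its calculated barrier on the mean; it comes within two kcal/mol for 77% of the members. The card's estimate for this reaction, made without it, comes to 14.5 kcal/mol. Computed, this reaction's barrier comes to 18.3 kcal/mol. That lies over the upper end of the span of the card's middle eight tenths. At 3.8 kcal/mol too low, the estimate's miss is larger than the card's mean error of 1.1 kcal/mol. At the saddle point, for O1-C8 eight of ten of the card's reactions have 1.67 Å to 1.78 Å, the card estimates 1.75 Å, and the calculation gives 1.81 Å; for O4-C8 eight of ten of the card's reactions have 1.68 Å to 1.80 Å, the card estimates 1.76 Å, and the calculation gives 1.81 Å.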